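How close can someone get to this step by looking at the structures alone?

Let us start with what the forecaster had in front of it. It could see the structures, the bonds that change, the level and the medium, and the numbers of the calculation stayed out of its sight. Here is the step as drawn: `C[C@H:4]1[CH:2]=[C:8](C(F)(F)F)[CH2:5][S:3]1(=O)=O>>C/[CH:4]=[CH:2]\[C:8](C(F)(F)F)=[CH2:5].O=[S:3]=O`. As drawn, from left to right, this step is a cheletropic loss of sulfur dioxide from a 3-sulfolene to a diene.

Read the left side of that line with care. The ring has five atoms: S3, C4, C2, C8 and C5. S3 carries two oxygens, C4 carries a methyl group, and C8 carries a trifluoromethyl group. C2 and C8 share the double bond of the ring. C5 is a methylene carbon between C8 and S3. On the right side S3 stands apart as sulfur dioxide, so both C4-S3 and C5-S3 break. The carbon chain left behind runs C4, C2, C8, C5. In that chain C4-C2 rises to a double bond, C8-C5 rises to a double bond, and C2-C8 drops to a single bond.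

That much anyone can read off. The rest of the forecast is reasoning. The forecaster reasoned that both bonds to sulfur would have to stretch before the conjugation of the diene could be established, and it judged that this stretching would keep the barrier up. It expected the trifluoromethyl group to tune the barrier slightly, since it judged that group remote from the breaking bonds. The methyl group should offset part of that push. For the lengths, the methyl group on C4 should help that carbon carry the partial radical or cationic character of a lengthening bond, so C4-S3 should be the longer of the two. The forecaster pictured a central saddle point, neither reactant-like nor product-like.

Now to the calculation, beginning with the energies. What follows is electronic energy at ωB97M-V/def2-TZVP on geometries from B3LYP-D3(BJ)/def2-SVP in the gas phase wherever nothing else is named, with each barrier counted from the reactant at its lowest located minimum. Start with the whole step, which carries a reaction energy in electronic energy between the separate, relaxed molecules of the two sides at ωB97M-V/def2-TZVP//B3LYP-D3(BJ)/def2-SVP in the gas phase that comes to 18.6 kcal/mol. Then comes the climb itself. On the geometries optimised at B3LYP-D3(BJ)/def2-SVP, the saddle point's and those of the minima on both sides, the barrier in electronic energy above the reactant at its lowest located minimum in the gas phase comes to 24.0 kcal/mol at B3LYP-D3(BJ)/def2-SVP, 27.1 kcal/mol at B3LYP/6-31G(d), 36.2 kcal/mol at M06-2X/def2-TZVP, 34.7 kcal/mol at ωB97X-D/6-311+G(d,p) and 38.7 kcal/mol at ωB97M-V/def2-TZVP. The blind forecast of 33.0 kcal/mol for the barrier in electronic energy above the reactant at its lowest located minimum at ωB97M-V/def2-TZVP//B3LYP-D3(BJ)/def2-SVP in the gas phase was 5.7 kcal/mol too low.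

Next, the surroundings of the molecule. Going from the gas phase to the SMD (solvation model based on density) continuum model of acetonitrile at B3LYP-D3(BJ)/def2-SVP, in electronic energy, raises the barrier, counted from the reactant at its lowest located minimum, by 1.2 kcal/mol. Going from the gas phase to the SMD (solvation model based on density) continuum model of toluene at B3LYP-D3(BJ)/def2-SVP, in electronic energy, moves the barrier, counted from the reactant at its lowest located minimum, by 0.6 kcal/mol, which counts as about the same.

Back to the geometry, and to the bond at the methyl-bearing carbon. The calculation takes it from a C4-S3 distance of 1.86 Å at the reactant end of the path to a C4-S3 distance of 2.42 Å at the transition state. The forecast of 2.45 Å for C4-S3 was 0.03 Å too long, which counts as a hit. The other bond to sulfur runs from a C5-S3 distance of 1.84 Å at the reactant end of the path to a C5-S3 distance of 2.33 Å at the transition state. The forecast of 2.25 Å for C5-S3 was 0.08 Å too short, which counts as a hit. Side by side, C4-S3 at the transition state, 2.42 Å, is longer than C5-S3, 2.33 Å.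

Now the bonding. Bond orders are Wiberg bond orders in the IAO basis and charges are IAO charges, at B3LYP-D3(BJ)/def2-SVP. Among the charges, the calculation has S3 with a charge of 1.90 e at the reactant end of the path and S3 with a charge of 1.49 e at the transition state. The two bonds to sulfur carry a C4-S3 bond order of 0.29 and a C5-S3 bond order of 0.34. The carbon chain carries a C4-C2 bond order of 1.38, a C8-C5 bond order of 1.36 and a C2-C8 bond order of 1.45. Measured as progress, C4-S3 has covered 63% of the way to its product bond order, and C5-S3 has covered 55% of the way to its product bond order. The two breaking bonds have made 59% of their change in bond order on average. The computed structure also has a synchronicity of 0.93 at the transition state. The path runs in one stage. The blind forecast that the transition state would be central holds: the saddle point is central.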